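`CC(=O)[CH:3]=[N+:7]=[N-:4].FC(F)(F)c1ccc(C[C:1]#[CH:2])cc1`

Let us begin with what sits on the reacting atoms. C3 of the diazo unit carries one hydrogen and an acetyl group, and N7 links it to the terminal N4. In the other partner, C2 is the alkyne end with its hydrogen. C1 carries a methylene group, and that methylene leads to an aryl ring bearing a trifluoromethyl group. We write the whole step on the board: `CC(=O)[CH:3]=[N+:7]=[N-:4].FC(F)(F)c1ccc(C[C:1]#[CH:2])cc1>>CC(=O)[C@@H:3]1[N:7]=[N:4][CH:2]=[C:1]1Cc1ccc(C(F)(F)F)cc1`.

As drawn, from left to right, this step is a 1,3-dipolar cycloaddition of a diazo compound to an alkyne.

Two bonds form, C3-C1 and N4-C2. The product ring holds five atoms: C3, N7, N4, C2 and C1. In that ring, N7 and N4 are joined by a double bond, and so are C1 and C2.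

From the structures one would expect the acetyl group on C3 to draw electron density from the diazo unit. The forecaster reasoned that this should make it a poorer nucleophile toward an unactivated alkyne. The forecaster judged the aryl ring too remote to polarize the triple bond much. It expected a mediocre orbital match. The terminal alkyne should keep the barrier in check. The forecaster expected the trade of two weak pi bonds for two new bonds to be favourable. It reasoned that the acetyl conjugation lost at C3 should temper this.

How high is the climb? We need an energy now, and what follows is electronic energy at ωB97M-V/def2-TZVP on geometries from B3LYP-D3(BJ)/def2-SVP in the gas phase, with each barrier counted from the complex of the two partners, wherever nothing else is named. The calculation gives a 24.7 kcal/mol barrier at ωB97M-V/def2-TZVP//B3LYP-D3(BJ)/def2-SVP in the gas phase, in electronic energy, above the complex of the two partners. The blind forecast of 24.0 kcal/mol for the barrier in electronic energy above the complex of the two partners at ωB97M-V/def2-TZVP//B3LYP-D3(BJ)/def2-SVP in the gas phase came out 0.7 kcal/mol too low, which counts as a hit.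

Now we walk along the kinds of energy. The first stop is a 25.0 kcal/mol barrier at ωB97M-V/def2-TZVP//B3LYP-D3(BJ)/def2-SVP in the gas phase, in electronic energy with zero-point energy, above the complex of the two partners. Next we write a 23.9 kcal/mol barrier at ωB97M-V/def2-TZVP//B3LYP-D3(BJ)/def2-SVP in the gas phase, in enthalpy, above the complex of the two partners. The free energy of activation is the difference in Gibbs free energy between the saddle point and the starting minimum, the quantity that enters a rate expression. For that quantity we have a 26.9 kcal/mol barrier at ωB97M-V/def2-TZVP//B3LYP-D3(BJ)/def2-SVP in the gas phase, in free energy (harmonic, 1 atm), above the complex of the two partners. Treating the low modes brings us to a 26.2 kcal/mol barrier at ωB97M-V/def2-TZVP//B3LYP-D3(BJ)/def2-SVP in the gas phase, in free energy (low modes after Grimme, 1 atm), above the complex of the two partners. The standard state comes last on this list, first with a 26.9 kcal/mol barrier at ωB97M-V/def2-TZVP//B3LYP-D3(BJ)/def2-SVP in the gas phase, in free energy (harmonic, 1 M), above the complex of the two partners, then with a 26.2 kcal/mol barrier at ωB97M-V/def2-TZVP//B3LYP-D3(BJ)/def2-SVP in the gas phase, in free energy (low modes after Grimme, 1 M), above the complex of the two partners.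

Let us turn to the level of theory. Keeping the structures of the saddle point and of the minima on both sides as B3LYP-D3(BJ)/def2-SVP gave them, the barrier in electronic energy above the complex of the two partners in the gas phase is 21.6 kcal/mol at B3LYP-D3(BJ)/def2-SVP, 23.6 kcal/mol at B3LYP-D3(BJ)/def2-TZVP, 23.5 kcal/mol at M06-2X/6-31G(d), 20.6 kcal/mol at PBE0-D3(BJ)/def2-SVP and 24.7 kcal/mol at ωB97M-V/def2-TZVP. We then take the levels pair by pair. To begin, set against B3LYP-D3(BJ)/def2-SVP, B3LYP-D3(BJ)/def2-TZVP//B3LYP-D3(BJ)/def2-SVP raises the barrier, counted from the complex of the two partners, by 2.0 kcal/mol; both barriers are in electronic energy in the gas phase. On the same geometries, set against B3LYP-D3(BJ)/def2-SVP, M06-2X/6-31G(d)//B3LYP-D3(BJ)/def2-SVP raises the barrier, counted from the complex of the two partners, by 1.9 kcal/mol; both barriers are in electronic energy in the gas phase. Third on our list, set against B3LYP-D3(BJ)/def2-SVP, PBE0-D3(BJ)/def2-SVP//B3LYP-D3(BJ)/def2-SVP moves the barrier, counted from the complex of the two partners, by 1.0 kcal/mol: the two values count as about the same; both barriers are in electronic energy in the gas phase.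

Where does the step lead? The board carries a -39.9 kcal/mol reaction energy at B3LYP-D3(BJ)/def2-SVP in the gas phase, in electronic energy, between the minima at the two ends of the path. The step ends with a -43.1 kcal/mol reaction energy at ωB97M-V/def2-TZVP//B3LYP-D3(BJ)/def2-SVP in the gas phase, in electronic energy, between the minima at the two ends of the path. The blind forecast of -38.0 kcal/mol for the reaction energy in electronic energy between the minima at the two ends of the path at ωB97M-V/def2-TZVP//B3LYP-D3(BJ)/def2-SVP in the gas phase came out 5.1 kcal/mol too high.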